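Start with the groups you can read off `CC(=O)[CH:1]=[N+:3]=[N-:5].FC(F)(F)[N:7]=[CH2:4]>>CC(=O)[C@H:1]1[N:3]=[N:5][N:7](C(F)(F)F)[CH2:4]1`: an acetyl group sits on C1, the carbon of the diazo unit, and a trifluoromethyl group sits on N7, the nitrogen of the carbon-nitrogen double bond. As drawn, from left to right, this step is a 1,3-dipolar cycloaddition of a diazo compound to an imine. What are the two partners? On the left you have the diazo compound `CC(=O)[CH:1]=[N+:3]=[N-:5]`, a chain of C1, N3 and N5 with a hydrogen on C1, a plus charge on N3 and a minus charge on N5. Its partner is the imine `[CH2:4]=[N:7]C(F)(F)F`, whose C4 is a methylene end, double-bonded to N7. What stands on the right? One molecule, the triazoline `CC(=O)[C@@H:1]1[CH2:4][N:7](C(F)(F)F)[N:5]=[N:3]1`, with a ring of five atoms running C1, N3, N5, N7, C4. Which bonds are new? Two bonds form: C1-C4, between the diazo carbon and the methylene end, and N5-N7, between the terminal diazo nitrogen and the imine nitrogen. And what is gone? C1-N3 drops to a single bond, and C4-N7 drops to a single bond. The product is drawn with no formal charges. What does C1 carry now? An acetyl group, a hydrogen, N3 and C4: four different neighbours, and the drawing gives this new stereocentre one configuration. Both levels are run on one set of geometries, from B3LYP-D3(BJ)/def2-SVP; reaction energies are differences between the separate, relaxed molecules of the two sides; electronic energies in the gas phase are used throughout. At M06-2X/def2-TZVP this step's reaction energy is -18.6 kcal/mol; at ωB97M-V/def2-TZVP it is -22.3 kcal/mol: a shift of -3.7 kcal/mol. In this class, with 68 steps counted, the same change of level shifts the reaction energy by -3.7 kcal/mol in the median, by -4.2 kcal/mol to -2.9 kcal/mol in eight of ten; this step is among those counted and lies inside that span. For a further step of this class, the estimate of the reaction energy at ωB97M-V/def2-TZVP is the value at M06-2X/def2-TZVP less 3.7 kcal/mol, give or take 0.8 kcal/mol, that span's farthest reach from its median; such a margin covers the move from one level to the other and says nothing of the error left at the second. On this step -18.6 kcal/mol less 3.7 kcal/mol gives -22.3 kcal/mol, which is the value computed at ωB97M-V/def2-TZVP to the tenth.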